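`C[C:6](=[CH2:2])[C:4](F)=[CH2:7].C[CH:3]=[O:1]`

Two bonds have to be made in this step, C7-C3 and C2-O1. The first joins a methylene end of the diene `[CH2:2]=[C:6](C)[C:4](=[CH2:7])F` to the carbonyl carbon of the aldehyde `C[CH:3]=[O:1]`. The second joins the other methylene end to the carbonyl oxygen. As the structures are drawn, C7-C4 drops to a single bond, C6-C2 drops to a single bond, and C3-O1 drops to a single bond as well, while C4-C6 rises to a double bond. C4 carries the fluorine and C6 a methyl group, so the new double bond of the product `CC1=C(F)C[C@H](C)OC1` bears both substituents. The product as drawn is a ring of six members with one oxygen in it.

At the saddle point the reacting atoms form a ring of six atoms, and the arrangement located is the endo one. Every structure of the step was optimised at B3LYP-D3(BJ)/def2-SVP. All other levels discussed below are single points on those structures.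

Two questions are open. How high is the barrier of this cycloaddition? And by how much does the value differ when the energies are evaluated anew at another level?

A convention is needed before any energy is quoted: the level is B3LYP-D3(BJ)/def2-SVP in the gas phase and the energies are given in electronic energy, unless something else is named; a barrier is counted from the separated molecules. For the climb to the saddle point the calculation finds a barrier in electronic energy above the separated molecules at B3LYP-D3(BJ)/def2-SVP in the gas phase that comes to 20.3 kcal/mol. The accompanying result for the whole step is a reaction energy in electronic energy between the separate, relaxed molecules of the two sides at B3LYP-D3(BJ)/def2-SVP in the gas phase that comes to -27.7 kcal/mol.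

The levels are taken in the order of their names. With the basis set kept, going from B3LYP-D3(BJ)/def2-SVP to PBE0-D3(BJ)/def2-SVP//B3LYP-D3(BJ)/def2-SVP, in electronic energy in the gas phase, lowers the barrier, counted from the separated molecules, by 2.2 kcal/mol. The computed value is then a barrier in electronic energy above the separated molecules at PBE0-D3(BJ)/def2-SVP//B3LYP-D3(BJ)/def2-SVP in the gas phase that comes to 18.1 kcal/mol. Beside it stands a reaction energy in electronic energy between the separate, relaxed molecules of the two sides at PBE0-D3(BJ)/def2-SVP//B3LYP-D3(BJ)/def2-SVP in the gas phase that comes to -36.4 kcal/mol.

Next comes the triple-zeta basis set, where going from B3LYP-D3(BJ)/def2-SVP to PBE0-D3(BJ)/def2-TZVP//B3LYP-D3(BJ)/def2-SVP, in electronic energy in the gas phase, moves the barrier, counted from the separated molecules, by 0.7 kcal/mol, which counts as about the same. The single points yield a barrier in electronic energy above the separated molecules at PBE0-D3(BJ)/def2-TZVP//B3LYP-D3(BJ)/def2-SVP in the gas phase that comes to 20.9 kcal/mol. For the step as a whole they yield a reaction energy in electronic energy between the separate, relaxed molecules of the two sides at PBE0-D3(BJ)/def2-TZVP//B3LYP-D3(BJ)/def2-SVP in the gas phase that comes to -31.2 kcal/mol.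

The remaining level completes the survey of this one saddle point. Here the result for the step is a reaction energy in electronic energy between the separate, relaxed molecules of the two sides at ωB97X-D/def2-TZVP//B3LYP-D3(BJ)/def2-SVP in the gas phase that comes to -26.9 kcal/mol. The climb comes out as a barrier in electronic energy above the separated molecules at ωB97X-D/def2-TZVP//B3LYP-D3(BJ)/def2-SVP in the gas phase that comes to 26.9 kcal/mol. Against the level of the geometry, going from B3LYP-D3(BJ)/def2-SVP to ωB97X-D/def2-TZVP//B3LYP-D3(BJ)/def2-SVP, in electronic energy in the gas phase, raises the barrier, counted from the separated molecules, by 6.6 kcal/mol.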